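`C[B:8](C)[CH2:9][C:7](c1ccncc1)=[O:3]`

Which bonds have to be made and broken among B8, C9, C7 and O3 in `C[B:8](C)[CH2:9][C:7](c1ccncc1)=[O:3]>>C[B:8](C)[O:3][C:7](c1ccncc1)=[CH2:9]`? As drawn, from left to right, this step is a 1,3-shift of boron from carbon to oxygen in an alpha-boryl ketone.

What changes at these four atoms? B8-O3 forms and B8-C9 breaks. C9-C7 rises to a double bond, and C7-O3 drops to a single bond.

What is the reactant? It is a neutral ketone, with no formal charge on any atom. Its carbonyl group is C7 doubly bonded to O3. C7 has two further neighbours: the methylene carbon C9 and a carbon of a six-membered pyridine ring.

What sits on boron and on C9? B8 has three neighbours as drawn: C9 and two methyl groups. The two methyl groups stay on B8 through the step. C9 bears B8, C7 and two hydrogens, and both hydrogens stay on C9.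

What does the pyridine ring bring to the drawing? The ring is attached through the carbon across from its nitrogen. Its atoms carry no labels, and none of its bonds stands among those that change.

How are the labelled atoms connected in the reactant? They form an open chain, with B8 bonded to C9, C9 to C7 and C7 to O3. B8 and O3 stand at the two ends of this chain.

What is new in the product? O3 now bears B8 as well as C7, and B8 has O3 as its third neighbour beside the two methyl groups. C9 is now a methylene end, doubly bonded to C7.

Both barriers are electronic energies in the gas phase, counted from the reactant at its lowest located minimum, on geometries from B3LYP-D3(BJ)/def2-SVP.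

This step's barrier is 9.0 kcal/mol at M06-2X/def2-TZVP and 9.4 kcal/mol at ωB97M-V/def2-TZVP: it moves by +0.4 kcal/mol.

In its class, 64 steps computed alike, the same change comes to +0.5 kcal/mol in the median and to between +0.1 kcal/mol and +1.0 kcal/mol in eight of ten: this step lies inside that span.

A small median move, +0.5 kcal/mol: what counts on a next step of this class computed alike is the allowance, 0.5 kcal/mol around the barrier at M06-2X/def2-TZVP with the median added: it held in eight of ten or more of these steps.

For this step too the sum came within the allowance: 9.5 kcal/mol, 0.1 kcal/mol from its barrier at ωB97M-V/def2-TZVP; taken as it is, the barrier at M06-2X/def2-TZVP misses that at ωB97M-V/def2-TZVP by 0.4 kcal/mol; this step is itself among the 64 steps counted.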